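`[CoH:4]<-1(<-[CH2:3]=[CH:5]1CNc1c(Cl)nc(C(N=C(N)N)=O)c(n1)N)(<-[C-]#[O+])(<-[P:1](c1ccccc1)(c1ccccc1)c1ccccc1)<-[C-]#[O+]`

My organic partner is an alkene, C3-C5, held side-on by Co4. C5 carries an aminomethyl arm that ends in a pyrazine ring bearing chlorine, an amino group and an acylguanidine. The hydride H4 sits on Co4 as well. Here is the step: `[CoH:4]<-1(<-[CH2:3]=[CH:5]1CNc1c(Cl)nc(C(N=C(N)N)=O)c(n1)N)(<-[C-]#[O+])(<-[P:1](c1ccccc1)(c1ccccc1)c1ccccc1)<-[C-]#[O+]>>[Co:4](<-[C-]#[O+])(<-[P:1](c1ccccc1)(c1ccccc1)c1ccccc1)([CH2:3][CH2:5]CNc1nc(c(nc1Cl)C(N=C(N)N)=O)N)<-[C-]#[O+]`. What else does the metal hold? In the starting complex Co4 bears triphenylphosphine and two carbon monoxide ligands. I follow H4 from here. What happens here is an insertion of an alkene into a cobalt-hydrogen bond that gives the linear alkyl. C5-H4 forms while Co4-H4 and Co4-C5 turn into an agostic contact. Both energies and geometries were computed with a neural network potential named OrbMol v2; OrbMol v2 imitates ωB97M-V/def2-TZVPD, and a small network taught at that level on like steps corrected energies and geometries alike. All three points were computed with paired spins, as a singlet.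

The forecaster saw the structures, the type of step, the method and a remark on the start, but no number. The forecaster placed H4 and the phosphine on the axis of a saturated metal, with the alkene and the carbon monoxides around the equator. It reasoned that the alkene must first turn about its hold on the metal, and that the back-donation lost in that turn would fold a real cost directly into the climb. It expected H4 to shift toward C5 while the phosphine moved away, and it judged that the electron-rich phosphine would add a little to the barrier while the carbon monoxides kept the hydride mobile. It also counted a small steric cost for delivering H4 to C5, the carbon carrying the arm, and judged the pyrazine and acylguanidine too remote to matter unless they touched the phenyl rings. The forecaster reasoned that insertions on first-row hydrides run easily and that an agostic contact would support the product, and it settled on a modest barrier. It expected a saddle point early to midway, with Co4-H4 stretched only a little and C5-H4 still well short of full bonding.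

Now I read what the calculation found. This is a single step of the cycle, from a complex treated as formed. One arrangement of the ligands was computed. No other reactive group of the molecule was tried. Barriers are counted from the starting minimum, as gas-phase electronic energy. I find a climb of 8.2 kcal/mol to the saddle point. The barrier comes from a single initial conformer. For the barrier the guess came to 11.5 kcal/mol, 3.3 kcal/mol too high. The electronic energies hold no zero-point energy, and a hydrogen moves in this step. How do the two ends compare? The end minus the start is 0.4 kcal/mol, too little to call one the lower.

I start with the bond being made. At the saddle point C5-H4 is 1.62 Å, in the product form 1.17 Å. On C5-H4 in the transition state the forecaster named 1.70 Å, which is 0.08 Å too long. Now the bond that gives way. Co4-H4 is 1.46 Å in the reactant form, 1.49 Å in the transition state and 1.74 Å in the product form. On Co4-H4 in the transition structure the forecaster named 1.53 Å, which is 0.04 Å too long. I turn to the carbon that takes the hydrogen. In the reactant form Co4-C5 is 2.09 Å, at the saddle point 2.09 Å, in the product form 2.21 Å. The terminal carbon comes next. Co4-C3 is 2.04 Å at the transition state and 1.96 Å in the product form. Then I check the alkene bond itself. C5-C3 is 1.41 Å at the saddle point, against 1.39 Å in the reactant form and 1.49 Å in the product form. What do the angles around the moving hydrogen say? The angle Co4-H4-C5 measures 85° in the transition structure. At the transition state the angle C3-Co4-H4 comes to 85°. The phosphine comes last among the distances. In the reactant form Co4-P1 is 2.23 Å, at the transition state 2.19 Å, in the product form 2.21 Å. How does the alkene sit on the metal? At the start the alkene lies across the line from Co4 to H4, and at the saddle point it is still partly turned. And where does the phosphine go? On Co4, P1 starts opposite H4, and at the end it stands beside H4. What about the end? At the end H4 and C5 are held by Co4 in an agostic contact that is not drawn. The drawing fixed which carbon ends on cobalt, and the calculation did not choose it.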